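`CC[C:8]#[N+:9][CH2-:3].CC[CH:7]=[C:4](C)C`

A single group separates the two reactions: C7 of the alkene carries an ethyl group in one and a difluoromethyl group in the other. The ethyl member is drawn as `CC[C:8]#[N+:9][CH2-:3].CC[CH:7]=[C:4](C)C>>CC[C:8]1=[N:9][CH2:3][C:4](C)(C)[C@H:7]1CC`, the difluoromethyl member as `CC[C:8]#[N+:9][CH2-:3].C[C:4](C)=[CH:7]C(F)F>>CC[C:8]1=[N:9][CH2:3][C:4](C)(C)[C@H:7]1C(F)F`. The partner of the alkene is the same in both, `[CH2-:3][N+:9]#[C:8]CC`, with C3 at one end of its chain, C8 at the other and N9 between them. Two bonds form, C8-C7 and C3-C4, while C7-C4 drops to a single bond and C8-N9 to a double bond. Each product is a five-membered ring that holds a carbon-nitrogen double bond. The varied group stands directly on C7, an atom that gains a bond; C4, the other alkene carbon, bears two methyl groups in both members.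

What does the exchange of ethyl for difluoromethyl do to the barrier? Does it reach C8-C7, the bond at the carbon that bears the group, in a way that C3-C4 does not share? And where does each path end?

The level is ωB97M-V/def2-TZVP//B3LYP-D3(BJ)/def2-SVP in the gas phase, the energies are given in electronic energy and a barrier is counted from the separated molecules, unless something else is named. In the calculation, from the difluoromethyl member to the ethyl member the barrier in electronic energy above the separated molecules at ωB97M-V/def2-TZVP//B3LYP-D3(BJ)/def2-SVP in the gas phase goes up by 5.5 kcal/mol, from 4.8 kcal/mol to 10.3 kcal/mol.

The next place to look is the transition state of each member. Bond orders are Wiberg bond orders in the IAO basis, at B3LYP-D3(BJ)/def2-SVP. Attention turns to C8-C7, the bond at the carbon with the varied group, and to its partner C3-C4: which of the two has come further in each structure? C3-C4 and C8-C7 are about equally far along at the transition state of the difluoromethyl member, and at the transition state of the ethyl member, C8-C7 and C3-C4 are about equally far along. As for the position along the path, the transition state is early in both members. Set side by side, the two members are about the same in the mean share of their change in bond order that the two forming bonds have made, the share of its change in bond order that C8-C7 has made, the share of its change in bond order that C3-C4 has made and the synchronicity, all at the transition state.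

The end of each path is the ring product. For these two products, the reaction energy in electronic energy between the separate, relaxed molecules of the two sides at ωB97M-V/def2-TZVP//B3LYP-D3(BJ)/def2-SVP in the gas phase for the difluoromethyl member, -78.4 kcal/mol, is lower than that for the ethyl member, -76.3 kcal/mol. One remaining comparison returns to the barriers: the barrier in electronic energy above the separated molecules at B3LYP-D3(BJ)/def2-SVP in the gas phase for the difluoromethyl member, 0.6 kcal/mol, is lower than that for the ethyl member, 7.2 kcal/mol.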